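Notes to self on `[H]/N=[C:3](\[C:6](N)=O)[CH2:2][C:1](C)=O>>N=[C:3]=[CH2:2].C[C:1](=O)[C:6](N)=O`. Read the groups off the drawing. C3 is the imine carbon: it carries the double bond to nitrogen, the methylene carbon C2 and the amide carbon C6. C6 holds an amino group and a carbonyl oxygen. C2 links C3 to C1, and C1 is the ketone carbon of an acetyl group, with a methyl group and a carbonyl oxygen on it. So the reactant `[H]/N=[C:3](/[CH2:2][C:1](C)=O)[C:6](N)=O` has two carbonyl carbons, C1 and C6, hanging off a two-carbon unit made of C2 and C3.

Now the products: `[CH2:2]=[C:3]=N` and `C[C:1](=O)[C:6](N)=O`. C6-C1 forms. C2-C1 breaks and C6-C3 breaks. C2-C3 rises to a double bond. The reacting atoms C1, C2, C3 and C6 form a ring of four atoms at the transition state.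

What would one say from the structures alone? The forecaster reasoned that an exchange of carbon-carbon bonds between four centres, with no hydrogen or lone pair to carry it, should cost a very large barrier. It reasoned that some relief should come from the acetyl carbon, which it thought could accept the incoming amide carbon through an empty orbital. The forecaster pictured the amide group shifting from the imine carbon to the ketone carbon. It argued that the bond to the imine carbon would have to be largely broken so that the amide carbon could reach the other side of the ring. The new bond was expected to be still long, though stretched by a smaller amount beyond a normal single bond than the breaking one. The forecaster concluded that C6-C3 would be the bond further along.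

The energies are electronic energies at B3LYP-D3/TZVP in the gas phase, each side as the set optimised it, each molecule on its own: the energies and the saddle point come from the RGD1 data set, which assigned the saddle point to this reaction with a trained classifier and reports no path followed from it at a DFT level. Ours are the bond orders (Wiberg, IAO basis) and the IAO charges, at B3LYP-D3(BJ)/def2-SVP on the set's geometries.

The optimised saddle point has lengths of 1.93 Å for C6-C1 and 1.60 Å for C2-C1 and 2.28 Å for C6-C3 at the transition state. For the new bond, the forecast of 2.00 Å for C6-C1 is 0.07 Å longer than the calculated value and counts as a hit. On the amide carbon's old bond: the forecast of 2.20 Å for C6-C3 is 0.08 Å shorter than the calculated value and counts as a hit.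

How far has each bond come? In bond-order terms, C6-C3 stands at 79% of its change in bond order, and C6-C1 stands at 53% of its change in bond order. The ketone side looks different: C2-C1 stands at 15% of its change in bond order. C6-C3 is further along than C2-C1 at the transition state, and C6-C1 is further along than C2-C1 at the transition state. The blind forecast that C6-C3 would be further along than C6-C1 at the transition state has the numbers leaning in its favour: they put C6-C3 ahead, though not by enough on every measure for a firm call. As for where the saddle point sits between the two sides, on average the three forming and breaking bonds stand at 49% of their change in bond order at the transition state, and the transition state is central.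

Energies now. The calculation finds a 79.0 kcal/mol barrier above the reactant. Regarding that height, the blind forecast of 92.0 kcal/mol for the barrier lies 13.0 kcal/mol over the calculated value. Comparing the two sides gives a reaction energy that comes to 30.5 kcal/mol. For the way back there is a reverse barrier above the separate products that comes to 48.5 kcal/mol.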